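Question: for the fragmentation `OCCN[CH:9](O)[CH2:4][OH:5]>>[H]/[O+:5]=[C-:4]\[H].OCCN[CH2:9]O`, how high is the barrier at each of the levels applied to the optimised saddle point and its neighbouring minima?

Answer: Three bonds carry the change as drawn. C9-H4 forms, C4-H4 breaks, and C9-C4 breaks. In the reactant `OCCN[CH:9](O)[CH2:4][OH:5]` the carbon C9 bears a hydroxyl group and the nitrogen of the aminoethanol chain, and it is joined to C4, which holds H4 and the hydroxyl oxygen O5. The hydrogen H4 passes from C4 to its neighbour C9 while the link between these two carbons is given up. What leaves is the small fragment `[H]/[O+:5]=[C-:4]\[H]`, made of C4, O5 and their two remaining hydrogens; what stays is `OCCN[CH2:9]O`, in which C9 now carries the former H4. In the drawn fragment C4-O5 rises to a double bond. At the saddle point C9, C4 and H4 make up a ring of three reacting atoms, and O5 lies outside that ring.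

The saddle point and the minima on both sides were optimised at B3LYP-D3(BJ)/def2-SVP; every other level is a single point on those structures. How high is the barrier at the geometry's own level, and what does each of the other levels give? What does the dispersion term contribute? A convention comes before any energy: unless something else is named, an energy here is an electronic energy at B3LYP-D3(BJ)/def2-SVP in the gas phase, and a barrier is counted from the minimum at the reactant end of the path.

On the height of the step, the barrier in electronic energy above the minimum at the reactant end of the path in the gas phase, always with the saddle point and the minima on both sides as optimised at B3LYP-D3(BJ)/def2-SVP, comes to 82.2 kcal/mol at B3LYP-D3(BJ)/def2-SVP, 82.2 kcal/mol at B3LYP/def2-SVP and 89.0 kcal/mol at ωB97M-V/def2-TZVP.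

The reaction energies come next. The geometry's own level yields a reaction energy of 66.4 kcal/mol in electronic energy between the minima at the two ends of the path at B3LYP-D3(BJ)/def2-SVP in the gas phase. With the dispersion term left out the calculation finds a reaction energy of 64.6 kcal/mol in electronic energy between the minima at the two ends of the path at B3LYP/def2-SVP//B3LYP-D3(BJ)/def2-SVP in the gas phase. The third level returns a reaction energy of 66.2 kcal/mol in electronic energy between the minima at the two ends of the path at ωB97M-V/def2-TZVP//B3LYP-D3(BJ)/def2-SVP in the gas phase.

Now the shifts of the barrier, in the same order of levels. As for dispersion, at B3LYP-D3(BJ)/def2-SVP, in electronic energy, the D3(BJ) dispersion term moves the barrier, counted from the minimum at the reactant end of the path, by 0.0 kcal/mol, which counts as about the same. For the third level, set against B3LYP-D3(BJ)/def2-SVP, ωB97M-V/def2-TZVP//B3LYP-D3(BJ)/def2-SVP raises the barrier, counted from the minimum at the reactant end of the path, by 6.8 kcal/mol, both in electronic energy in the gas phase.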